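Four bonds have to be dealt with in `CC(C)C[CH2:1][c:8]1[n:2][o:9][c:6](=O)[o:5]1>>CC(C)C[CH2:1][N:2]=[C:8]=[O:5].O=[C:6]=[O:9]`: C1-N2 forms, while C1-C8, N2-O9 and C6-O5 break. The step drawn here, read from left to right, is a loss of carbon dioxide from a dioxazolone to an isocyanate (the Lossen type). The reactant `CC(C)C[CH2:1][c:8]1[n:2][o:9][c:6](=O)[o:5]1` holds a five-membered ring with a branched chain of five carbons on it. Going round the ring one meets C8, N2, O9, C6 and O5, and then C8 again. C6 also carries a carbonyl oxygen outside the ring, and C8 carries the chain through its methylene end, C1.

On the right, `CC(C)C[CH2:1][N:2]=[C:8]=[O:5]` has the same chain with C1 now bonded to N2. C8 ends up between N2 and O5, joined to each by a double bond. C6 leaves with O9 and the carbonyl oxygen as `O=[C:6]=[O:9]`. Cutting N2-O9 and C6-O5 opens the ring into two fragments, one with C8, N2 and O5, the other with C6 and O9. C8-O5 rises to a double bond, and so does O9-C6. N2 is a neighbour of C8 in the ring, so C1 has to shift by one atom. The branched part of the chain carries none of the changing bonds.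

From here on, barriers are counted from the minimum at the reactant end of the path; unless something else is named they are given in electronic energy, in the gas phase, at B3LYP-D3(BJ)/def2-SVP. Likewise, by bond order is meant the Wiberg bond order in the IAO basis.

Start with the two ring bonds that have to break, C6-O5 and N2-O9: 26% into the stretch of the path in which the bonds change, the electronic energy at B3LYP-D3(BJ)/def2-SVP in the gas phase stands at 34.3 kcal/mol above the minimum at the reactant end of the path; C1-N2 is 2.30 Å long (bond order 0.06), C1-C8 is 1.54 Å long (0.92), N2-O9 is 1.75 Å long (0.60), C6-O5 is 2.01 Å long (0.34). Where does the transition state lie? The transition state comes at 39% of the stretch of the path in which the bonds change. The climb to it comes out as a barrier in electronic energy above the minimum at the reactant end of the path at B3LYP-D3(BJ)/def2-SVP in the gas phase that comes to 38.4 kcal/mol. Beside that figure stands a barrier in electronic energy above the minimum at the reactant end of the path at ωB97M-V/def2-TZVP//B3LYP-D3(BJ)/def2-SVP in the gas phase that comes to 42.2 kcal/mol. How far have the bond changes come at that point? Judged by how far the bond changes have come at the transition state, 46% on average (under 40% early, over 60% late), the transition state is central; the per cent of the stretch says where it lies on the way, which is another measure.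

And at the transition state itself, how do the ring bonds stand against the two bonds at C1? At the transition state, C1-N2 is less advanced than N2-O9, and at the transition state, C6-O5 is further along than C1-C8. Do the four bonds change together or one after the other? Along the path N2-O9 changes before C1-N2, and along the path C1-C8 lags behind N2-O9. Turning to C6-O5, along the path C6-O5 changes before C1-N2, and along the path C1-C8 lags behind C6-O5. Along the path the bonds change in one stage. Where along the path does each bond pass the midpoint of its change? C6-O5 reaches half of its change at 18% of the stretch of the path in which the bonds change, and N2-O9 reaches half of its change at 31% of that stretch. For the two bonds at C1, C1-C8 reaches half of its change at 60% of that stretch, and C1-N2 reaches half of its change at 66% of that stretch.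

Now watch C1, the atom that passes from C8 to N2: 75% into the stretch of the path in which the bonds change, the electronic energy at B3LYP-D3(BJ)/def2-SVP in the gas phase stands at 11.2 kcal/mol above the minimum at the reactant end of the path; C1-N2 is 1.81 Å long (bond order 0.62), C1-C8 is 1.88 Å long (0.27), N2-O9 is 2.50 Å long (0.01), C6-O5 is 2.52 Å long (0.02). The point at 75% of that stretch is not the path's end: its energy stands 56.1 kcal/mol above the minimum at the product end of the path. The calculation gives a -44.9 kcal/mol reaction energy in electronic energy between the minima at the two ends of the path at B3LYP-D3(BJ)/def2-SVP in the gas phase.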